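Which bonds have to be made and broken in `C/[C:3](=[CH:1]/[C:9](c1cccc([N+](=O)[O-])c1)=[O:4])[O:6][SiH3:8]>>C[C:3](/[CH:1]=[C:9](/c1cccc([N+](=O)[O-])c1)[O:4][SiH3:8])=[O:6]`, and how high is the barrier to doing it?

The bond to make is O4-Si8 and the bond to break is O6-Si8; each of them joins the same silicon atom, Si8, to one of two oxygens. As drawn, from left to right, this step is a 1,5-shift of a silyl group between the two oxygens of a silyl enol ether of a 1,3-dicarbonyl compound.

Take the reactant, `C/[C:3](=[CH:1]/[C:9](=[O:4])c1cccc([N+](=O)[O-])c1)[O:6][SiH3:8]`, and read along its chain from one oxygen to the other: O6, C3, C1, C9, O4. O6 is a single-bonded oxygen that links C3 to Si8, and Si8 carries three hydrogens besides. C3 bears a methyl group and is double-bonded to C1. C1 bears one hydrogen and stands between C3 and C9, the two carbons that bear oxygen; its link to C9 is drawn as a single bond. C9 is a carbonyl carbon: O4 is double-bonded to it and carries no silicon in the reactant. The third substituent on C9 is a six-membered benzene ring, with a nitro group meta to the ring carbon attached to C9. The formal charges of the molecule sit in that nitro group, a positive nitrogen and a negative oxygen.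

Along the chain, four bonds change order as drawn. C9-C1 rises to a double bond and C3-O6 rises to a double bond, while O4-C9 drops to a single bond and C1-C3 drops to a single bond. What is new in the product, `C[C:3](=[O:6])/[CH:1]=[C:9](\[O:4][SiH3:8])c1cccc([N+](=O)[O-])c1`, is a ketone carbonyl at C3, which now bears O6, C1 and the methyl group, and a silyl ether oxygen, O4, on C9, which is now double-bonded to C1.

Gas phase, electronic energies, barriers from the reactant at its lowest located minimum; the geometries come from B3LYP-D3(BJ)/def2-SVP. The barrier of this step: 4.9 kcal/mol at B3LYP/def2-SVP; 4.5 kcal/mol at B3LYP-D3(BJ)/def2-SVP; the move, -0.4 kcal/mol. Eight of ten of the 96 steps of its class computed alike show a move between -0.8 kcal/mol and +0.4 kcal/mol, with a median of -0.3 kcal/mol: this step lies inside that span. The class's median move, -0.3 kcal/mol, is small: what counts on a next step of this class computed alike is the allowance: the barrier at B3LYP/def2-SVP with the median added came within 0.7 kcal/mol of the barrier at B3LYP-D3(BJ)/def2-SVP in eight of ten or more of these steps. For this step too the sum came within the allowance: 4.6 kcal/mol, 0.1 kcal/mol from its barrier at B3LYP-D3(BJ)/def2-SVP; without the median added the miss is 0.4 kcal/mol; this step is itself among the 96 steps counted.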